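Note to self on this step: `C[N-:5][N+:1]#[C:7]c1ccc(F)cc1.CO[C:9]#[CH:8]>>CO[c:9]1[n:5](C)[n:1][c:7](-c2ccc(F)cc2)[cH:8]1`. Groups come first. N5 carries a methyl group and the formal negative charge, and its other neighbour is N1, which bears the formal positive charge. N1 is triply bonded to C7 as drawn, and C7 carries a phenyl ring with a fluorine para to the point of attachment. So one partner is a chain of three atoms, N5, N1 and C7, with a substituent on each end and none on the middle atom. The other partner is a terminal alkyne: C9 bears a methoxy group through its oxygen, C8 bears one hydrogen, and the two carbons are triply bonded to each other.

Next question: which end of the chain joins which end of the alkyne? The product has the aryl-bearing C7 joined to C8, the carbon with the hydrogen, and the methyl-bearing N5 joined to C9, the carbon with the methoxy group. So C7-C8 forms and N5-C9 forms: two new bonds. No atom leaves, and no bond breaks. Walking round the product ring gives N5, N1, C7, C8, C9 and back to N5, five atoms, a pyrazole. The methoxy group on C9 and the methyl group on N5 end up on neighbouring ring atoms, and C8 with its hydrogen stands between the carbon with the methoxy group and the carbon with the aryl group. C7-N1 and C8-C9 are triple bonds on the left of the arrow and ring bonds on the right. Both new bonds belong to this one step, and at the saddle point the reacting atoms form a ring of five atoms. What I want from the calculation is the height of that saddle point.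

Each number in a solvent rests on single points at the gas-phase geometries, in electronic energy at B3LYP-D3(BJ)/def2-SVP, and is set against the gas phase; the barrier is counted from the complex of the two partners; up to 0.5 kcal/mol counts as about the same. The calculation gives this step a barrier of 11.7 kcal/mol in the gas phase. Acetonitrile raises the barrier by 0.1 kcal/mol in the conductor-like model and raises it by 0.1 kcal/mol in SMD: both count as about the same as in the gas phase. Toluene raises the barrier by 0.1 kcal/mol in the conductor-like model and raises it by 0.3 kcal/mol in SMD: both count as about the same as in the gas phase. Between the two solvents in the conductor-like model the barrier differs by 0.0 kcal/mol, which counts as about the same. Charges are IAO charges. The labelled atoms are N5, N1 and C7 of the chain and C8 and C9 of the alkyne; at them C7-C8 and N5-C9 form, and N1-N5, C7-N1 and C8-C9 go down in computed bond order. Signs aside, the labelled atoms bear 0.11 e less charge at the transition state than at the reactant end of the path. Take 100 steps computed alike whose labelled atoms bear over 0.10 e less charge, signs aside, at the transition state: acetonitrile in the conductor-like model lowers the barrier in 31 of them, leaves it about the same in 37 and raises it in 32; this step is among the 37 with about the same barrier; in SMD acetonitrile leaves this step's barrier about the same.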